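The question is how far apart two levels of calculation put the barrier of the step `C[C@H:2]([O:7]N)[C@H:5](N)[O:1]N>>C[C@@H:2]([O:1]N)[C@@H:5](N)[O:7]N`, and what is to be allowed for on a next step of its class. Two bonds have to be made and two broken: C5-O7 and C2-O1 form, C5-O1 and C2-O7 break. Sorted by what happens to the bonds, this step stands with steps that start from one molecule, from two public data sets, recomputed alike, in which likewise two carbon-oxygen bonds form and two carbon-oxygen bonds break. Membership goes by the changing bonds and by which of them share an atom, not by what else the molecule bears; the largest member has 9 non-hydrogen atoms. The reactant is one uncharged open-chain molecule with a chain of three carbons: a methyl carbon, then C2, then C5 at the end. C2 bears the methyl group, one hydrogen and O7. C5 bears an amino group, one hydrogen and O1. Each of the two oxygens is joined to one carbon and to the nitrogen of its own amino group, which makes both substituents aminooxy groups, and O1 and O7 are not bonded to each other. C2 and C5 are bonded directly to each other, and both are stereocentres as drawn. At the saddle point the reacting atoms C2, O7, C5 and O1 form a ring of four atoms. In the product C2 now bears O1 and C5 now bears O7. With the labels dropped, the stereo marks at both carbons are reversed, and the product is the mirror image of the reactant. Barriers from the minimum at the reactant end of the path, in electronic energy, in the gas phase, on geometries optimised at B3LYP-D3(BJ)/def2-SVP. -4.5 kcal/mol: by so much this step's barrier moves from M06-2X/def2-TZVP, 75.0 kcal/mol, to ωB97M-V/def2-TZVP, 70.5 kcal/mol. Among the 127 steps of its class computed alike the median move is -5.4 kcal/mol; between -6.3 kcal/mol and -3.8 kcal/mol lie eight of ten: this step lies inside that span. In eight of ten or more of these steps the class's median, added to the barrier at M06-2X/def2-TZVP, gave the barrier at ωB97M-V/def2-TZVP to within 1.6 kcal/mol: on a next step of the class computed alike allow for that much. If nothing is added, this step's barrier at M06-2X/def2-TZVP is 4.5 kcal/mol off the one at ωB97M-V/def2-TZVP; the class's median added gives a sum of 69.6 kcal/mol, 0.9 kcal/mol away: within the allowance. This step is itself among the 127 steps counted.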